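In the azimine `CC(=O)[N-:2]/[N+:5](C)=[N:6]/C`, an acetyl group sits on N2, a methyl group on N5 and another methyl group on N6. The diene `C=CC[CH:1]=[CH2:8]` has two terminal double bonds separated by one methylene carbon; the reacting double bond joins C1, which carries one hydrogen and an allyl group, to C8, a methylene end. The product as drawn is `C=CC[C@@H:1]1[N:2](C(C)=O)[N:5](C)[N:6](C)[CH2:8]1`. As drawn, from left to right, this step is a 1,3-dipolar cycloaddition of an azimine to an alkene. In the azimine, N2 bears the formal negative charge, N5 bears the formal positive charge, and a double bond joins N5 to N6. Two bonds form: N6-C8 and N2-C1. N6-N5 drops to a single bond, and C8-C1 drops to a single bond. The drawn product carries no formal charge on N2 or N5. Its ring has five members, namely N2, N5, N6, C8 and C1, with the three nitrogens in an unbroken chain. C1 is a stereocentre of the product, drawn as one configuration. The transition state has the exo shape, the reference group being the allyl group on C1. Each barrier stands above the separated molecules; the level is B3LYP-D3(BJ)/def2-SVP throughout, and the kind of energy is electronic; a solvent model enters by single points alone, on the geometries optimised in the gas phase. This step's barrier stands at 4.4 kcal/mol in the gas phase and at 6.7 kcal/mol in a conductor-like polarizable continuum model of toluene; that makes a shift of +2.3 kcal/mol. With 203 steps of this class counted, this change of medium moves the barrier by +2.3 kcal/mol in the median; +1.0 kcal/mol to +3.5 kcal/mol covers eight of ten steps; this step is one of the counted; it lies within that span. As for a further step of this class, the barrier in the conductor-like model of toluene is estimated as the one in the gas phase plus 2.3 kcal/mol; that estimate has a margin of 1.3 kcal/mol (so far does the span reach from its median); no error of a continuum model is in that margin, only the spread of the shift; more than half of the median shift is margin here (1.3 kcal/mol of 2.3 kcal/mol): the direction carries to a further step, the size much less so. Put to this step, the rule gives 4.4 kcal/mol plus 2.3 kcal/mol, or 6.7 kcal/mol: to the tenth the barrier computed in the conductor-like model of toluene; the barrier in the gas phase, left as it is, lies 2.3 kcal/mol from the value computed in the conductor-like model of toluene. This step's gas-phase barrier is better taken from ωB97M-V/def2-TZVP, which on the same geometries gives 11.8 kcal/mol.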